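In `C[C:1](=[O:4])[C:6](=[C:5]=[O:8])C1CCC1` the central carbon C6 carries a cyclobutyl ring and stands between two carbonyl carbons. On one side lies the ketene carbon C5, which is double-bonded to O8. On the other side lies C1, which is double-bonded to O4 and carries a methyl group, so that C1 and O4 belong to an acetyl group. In `[CH:10]#[C:2]C` the triple bond joins C2, which carries a methyl group, to the terminal carbon C10, which carries a hydrogen. The reaction as drawn is `C[C:1](=[O:4])[C:6](C1CCC1)=[C:5]=[O:8].C[C:2]#[CH:10]>>C[c:1]1[o:4][cH:10][c:2](C)[c:5](=[O:8])[c:6]1C1CCC1`. The step drawn here, read from left to right, is a [4+2] cycloaddition of an alpha-oxoketene with an alkyne to a 4H-pyran-4-one. The product `C[c:1]1[o:4][cH:10][c:2](C)[c:5](=[O:8])[c:6]1C1CCC1` holds a six-membered ring. Two bonds form, O4-C10 and C5-C2. In the ring of the product, O4 stands between C1 and C10, C2 keeps its methyl group, and C5 carries O8 as the ring ketone.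

The forecaster reasoned that the ketene oxygen and the acetyl group would make C5 the most electrophilic site. The forecaster expected C5-C2 to form first and O4-C10 to lag. The forecaster argued that the methyl group on C2 would stabilise positive character developing there, but this was mistaken: if C5 bonds first to C2, that character develops on C10. The forecaster judged that O4 would be a soft nucleophile toward a carbon becoming electrophilic only late, though it was wrong to call O4 soft, as a carbonyl oxygen is a hard nucleophile. The forecaster expected one transition state and no intermediate, so the path should run in one stage. The forecaster thought an alkyne would be a poorer partner than an alkene, and it expected this to weigh on the barrier. The forecaster expected a central transition state.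

For the calculation, energies are given in electronic energy at B3LYP-D3(BJ)/def2-SVP in the gas phase, unless something else is named, and a barrier is counted from the complex of the two partners. By bond order is meant the Wiberg bond order in the IAO basis.

Where on the path does the transition state lie? The transition state comes at 34% of the stretch of the path in which the bonds change. Attention goes to O4-C10 and C5-C2. 34% into the stretch of the path in which the bonds change, the electronic energy at B3LYP-D3(BJ)/def2-SVP in the gas phase stands at 23.2 kcal/mol above the complex of the two partners; O4-C10 is 2.18 Å long (bond order 0.20), C5-C2 is 2.07 Å long (0.34). The blind forecast that the transition state would be central does not hold: the two forming bonds have made 25% of their change in bond order at the transition state, on average: by that measure (under 40% early, over 60% late) it is early; where it lies on the way, in per cent of the stretch, is another measure.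

Do O4-C10 and C5-C2 change together or one after the other? The blind forecast that C5-C2 would change before O4-C10 along the path has the numbers leaning in its favour: they put C5-C2 ahead, though not by enough on every measure for a firm call.

The climb to the saddle point comes out as a barrier in electronic energy above the complex of the two partners at ωB97M-V/def2-TZVP//B3LYP-D3(BJ)/def2-SVP in the gas phase that comes to 29.6 kcal/mol. The path's own profile has a barrier in electronic energy above the complex of the two partners at B3LYP-D3(BJ)/def2-SVP in the gas phase that comes to 23.2 kcal/mol. The blind forecast of 25.0 kcal/mol for the barrier in electronic energy above the complex of the two partners at B3LYP-D3(BJ)/def2-SVP in the gas phase was 1.8 kcal/mol too high, which counts as a hit. As for the shape of the path, the blind forecast that the path would run in one stage holds: along the path the bonds change in one stage.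

Beyond the saddle point, O4-C10 and C5-C2 are the bonds to read again. 75% into the stretch of the path in which the bonds change, the electronic energy at B3LYP-D3(BJ)/def2-SVP in the gas phase stands at 9.4 kcal/mol below the complex of the two partners; O4-C10 is 1.75 Å long (bond order 0.80), C5-C2 is 1.60 Å long (0.90). The point at 75% of that stretch is not the path's end: its energy stands 50.0 kcal/mol above the minimum at the product end of the path. The whole step has a reaction energy of -59.4 kcal/mol in electronic energy between the minima at the two ends of the path at B3LYP-D3(BJ)/def2-SVP in the gas phase.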